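You have a four-membered ring on the left of this reaction: `C[C@@H:7]1[C:9](=O)[CH:1]=[C:3]1C1CCCC1>>C/[CH:7]=[C:3](/C1CCCC1)[CH:1]=[C:9]=O`. What sits where? C7 carries a methyl group and a hydrogen, C9 carries the carbonyl oxygen, C1 carries one hydrogen, and C3 carries the cyclopentyl ring. C1 and C3 share the ring double bond, and C7 is bonded to both C3 and C9.

What has to change? C9-C7 breaks. C1-C3 drops to a single bond, C9-C1 rises to a double bond, and C3-C7 rises to a double bond. The methyl group stays on C7, and the cyclopentyl ring stays on C3. On the right, you can follow an open chain from C7 through C3 and C1 to C9, with the oxygen at its end.

As drawn, from left to right, this step is an electrocyclic ring opening of a cyclobutenone to a vinylketene.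

How high is the saddle point on this path? And when you say "the barrier", which number do you mean? One and the same saddle point carries several numbers, all correct, so keep it fixed and change only the kind of energy. Energies are given in electronic energy at ωB97M-V/def2-TZVP//B3LYP-D3(BJ)/def2-SVP in the gas phase, unless something else is named, and a barrier is counted from the reactant at its lowest located minimum.

Begin with the bare electronic energy: the calculation finds a barrier in electronic energy above the reactant at its lowest located minimum at ωB97M-V/def2-TZVP//B3LYP-D3(BJ)/def2-SVP in the gas phase that comes to 32.5 kcal/mol. What happens once you count the zero-point energy? You get a barrier in electronic energy with zero-point energy above the reactant at its lowest located minimum at ωB97M-V/def2-TZVP//B3LYP-D3(BJ)/def2-SVP in the gas phase that comes to 30.6 kcal/mol. Now take the enthalpy, and the saddle point carries a barrier in enthalpy above the reactant at its lowest located minimum at ωB97M-V/def2-TZVP//B3LYP-D3(BJ)/def2-SVP in the gas phase that comes to 30.8 kcal/mol.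

Next comes free energy, the kind you meet most often when a barrier is discussed. Here the step has a barrier in free energy (harmonic, 1 atm) above the reactant at its lowest located minimum at ωB97M-V/def2-TZVP//B3LYP-D3(BJ)/def2-SVP in the gas phase that comes to 29.9 kcal/mol. And the treatment of the low modes? With that choice made, the computed value is a barrier in free energy (low modes after Grimme, 1 atm) above the reactant at its lowest located minimum at ωB97M-V/def2-TZVP//B3LYP-D3(BJ)/def2-SVP in the gas phase that comes to 30.2 kcal/mol.

One choice remains, the standard state. The standard state of a dissolved species is the reference concentration at which its free energy is quoted, a fixed amount of solute per unit volume. Take that reference with the harmonic modes, and you have a barrier in free energy (harmonic, 1 M) above the reactant at its lowest located minimum at ωB97M-V/def2-TZVP//B3LYP-D3(BJ)/def2-SVP in the gas phase that comes to 29.9 kcal/mol. Take it with the low-mode treatment, and you have a barrier in free energy (low modes after Grimme, 1 M) above the reactant at its lowest located minimum at ωB97M-V/def2-TZVP//B3LYP-D3(BJ)/def2-SVP in the gas phase that comes to 30.2 kcal/mol.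

Where does the step lead? The opening has a 1.7 kcal/mol reaction energy in electronic energy between the minima at the two ends of the path at ωB97M-V/def2-TZVP//B3LYP-D3(BJ)/def2-SVP in the gas phase. The step shows a -0.4 kcal/mol reaction energy in electronic energy between the minima at the two ends of the path at B3LYP-D3(BJ)/def2-SVP in the gas phase.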